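`C[S@@:2](=O)[O:9][CH2:4][C:3](C1CC1)=[CH2:8]`

The ring in which the bonds change has five atoms, S2, O9, C4, C3 and C8, and the labels of the drawn reaction mark them: `C[S@@:2](=O)[O:9][CH2:4][C:3](C1CC1)=[CH2:8]>>C[S@:2](=O)([CH2:8][C:3](C1CC1)=[CH2:4])=[O:9]`. The step drawn here, read from left to right, is a [2,3] rearrangement of an allyl sulfinate to an allyl sulfone. On the left, S2 carries a methyl group and an oxo oxygen and is bound through O9 to C4, while C3 carries the cyclopropyl ring and a double bond to C8. On the right, C8-S2 forms and C4-O9 breaks. C8-C3 drops to a single bond, C3-C4 rises to a double bond, and O9-S2 rises to a double bond.

What has to be known before anyone quotes a height for this step? Which kind of energy is meant, counted from which zero, at which level and in which medium? A convention comes first: unless the sentence names something else, read every energy as electronic energy at ωB97M-V/def2-TZVP on geometries from B3LYP-D3(BJ)/def2-SVP in the gas phase and every barrier as measured from the reactant at its lowest located minimum. On that footing, the calculation finds a barrier of 36.6 kcal/mol at ωB97M-V/def2-TZVP//B3LYP-D3(BJ)/def2-SVP in the gas phase, in electronic energy, above the reactant at its lowest located minimum.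

What do the vibrations of the molecule do to that figure? With the zero-point term included, the step has a barrier of 35.4 kcal/mol at ωB97M-V/def2-TZVP//B3LYP-D3(BJ)/def2-SVP in the gas phase, in electronic energy with zero-point energy, above the reactant at its lowest located minimum.

The enthalpy of activation is the difference in enthalpy between the saddle point and the reactant, the heat taken up at constant pressure in reaching the saddle point. Computed that way, the step shows a barrier of 35.1 kcal/mol at ωB97M-V/def2-TZVP//B3LYP-D3(BJ)/def2-SVP in the gas phase, in enthalpy, above the reactant at its lowest located minimum.

And the free energy? With every mode treated as harmonic, the step has a barrier of 36.3 kcal/mol at ωB97M-V/def2-TZVP//B3LYP-D3(BJ)/def2-SVP in the gas phase, in free energy (harmonic, 1 atm), above the reactant at its lowest located minimum. Treating the low modes apart gives a barrier of 35.9 kcal/mol at ωB97M-V/def2-TZVP//B3LYP-D3(BJ)/def2-SVP in the gas phase, in free energy (low modes after Grimme, 1 atm), above the reactant at its lowest located minimum. Changing the standard state as well gives a barrier of 35.9 kcal/mol at ωB97M-V/def2-TZVP//B3LYP-D3(BJ)/def2-SVP in the gas phase, in free energy (low modes after Grimme, 1 M), above the reactant at its lowest located minimum.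

Does the figure stay put when the structures stay put and the method changes? Level after level on the same structures (the saddle point and the minima on both sides, from B3LYP-D3(BJ)/def2-SVP), the barrier in electronic energy above the reactant at its lowest located minimum in the gas phase reads 36.0 kcal/mol at B3LYP-D3(BJ)/def2-SVP, 28.8 kcal/mol at B3LYP-D3(BJ)/def2-TZVP, 38.0 kcal/mol at M06-2X/def2-TZVP, 41.9 kcal/mol at ωB97X-D/def2-SVP and 36.6 kcal/mol at ωB97M-V/def2-TZVP.

What happens once a continuum surrounds the molecule? For one continuum, the barrier, counted from the reactant at its lowest located minimum, falls by 3.0 kcal/mol on the way from the gas phase into a conductor-like polarizable continuum model of acetonitrile, at B3LYP-D3(BJ)/def2-SVP, in electronic energy. For another, the barrier, counted from the reactant at its lowest located minimum, falls by 1.6 kcal/mol on the way from the gas phase into a conductor-like polarizable continuum model of toluene, at B3LYP-D3(BJ)/def2-SVP, in electronic energy.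

Where does the step lead? The step shows a reaction energy of 4.2 kcal/mol at B3LYP-D3(BJ)/def2-SVP in the gas phase, in electronic energy, between the minima at the two ends of the path. It has a reaction energy of -10.9 kcal/mol at ωB97M-V/def2-TZVP//B3LYP-D3(BJ)/def2-SVP in the gas phase, in electronic energy, between the minima at the two ends of the path.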